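A: Read this one from the far end: `Nc1nc(N)c2c(n1)n[c:4]([NH2:5])[c:10](-[c:6]1[c:1]([CH3:7])ccc[cH:2]1)[n:3]2`, compound P. A pair of amino groups sits on a six-membered ring with a pair of ring nitrogens, that ring is fused to a second six-membered ring, and the second ring carries a benzene ring through C6-C10.

B: Now the other: `COCC[C@H](Oc1nc[n:12][c:19]2c1c[n:13][n:14]2-[c:15]1[c:11]([CH3:18])ccc[cH:17]1)C(=O)Nc1ccc(C)cn1`, compound Q. From the methoxy end a carbon chain leads to a stereocentre holding an amide to a methylpyridine ring and an oxygen to a six-membered ring. That ring is fused to a five-membered ring, and N14 of that ring carries a benzene ring through N14-C15.

A: Alike at the axis: each joins a benzene ring to a fused ring system. In each the step is a rotation about the bond linking two aromatic rings, by way of the flat form.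

B: What differs there?

A: C10 is a carbon in a six-membered ring, N14 a nitrogen in a five-membered ring.

B: Energies and coordinates stem from a neural network potential, OrbMol v2. What flanks the axis in the first drawing?

A: Next to the axis of compound P, C2 bears a hydrogen, C1 bears a methyl group, N3 is bare and C4 bears an amino group. In the flat form of compound P C1 lines up with N3, and C2 with C4.

B: And the motion?

A: The twist of one ring against the other of compound P is about 65° before the turn, 13° in the transition structure and about 65° after the turn. The torsion C1-C6-C10-C4 of compound P is 165° at the saddle point. C6-C10 of compound P moves from 1.49 Å through 1.50 Å at the saddle point to 1.49 Å. Where C1 of compound P passes N3, H7···N3 closes to 2.41 Å at the transition state. Where C2 of compound P passes C4, the nearest approach is H2···H5 at 1.73 Å. The group joined through C4-N5 of compound P turns as well.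

B: Energies next. Barriers start from the first minimum, in gas-phase electronic energy.

A: The path gives a 12.2 kcal/mol barrier for compound P.

B: Each barrier comes from one starting conformer only.

A: End minus start of compound P is 0.1 kcal/mol, too little to call one the lower.

B: The potential was built to copy ωB97M-V with def2-TZVPD. What flanks the axis in the second drawing?

A: Of the four atoms beside the axis of compound Q, C19 belongs to a fused ring, N13 is bare, C11 bears a methyl group and C17 bears a hydrogen. At the transition state C19 of compound Q faces C17 and N13 faces C11. The angle between the two ring planes of compound Q is about 55° before the turn, 0° in the transition structure and about 55° after the turn. At the saddle point the dihedral angle C19-N14-C15-C11 of compound Q comes to 180°. At the saddle point N14-C15 of compound Q comes to 1.44 Å; it is 1.43 Å before the turn and 1.43 Å after the turn. The angle N13-N14-C15 of compound Q reads 120° at the saddle point, against 121° before the turn and 121° after the turn.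

B: And the contacts along each edge?

A: Where C19 of compound Q passes C17, N12···H17 closes to 2.14 Å at the saddle point. On the edge where N13 of compound Q faces C11, the closest contact at the saddle point is N13···H18 at 2.52 Å.

B: Its energy?

A: The path reaches a saddle point 4.6 kcal/mol above the start for compound Q. The end minus the start of compound Q is 0.0 kcal/mol, too little to call one the lower.

B: Set the pair side by side.

A: Compound Q passes over a barrier 7.6 kcal/mol lower than that of compound P.

B: Compound P carries amino groups, compound Q an amide chain.

A: These are different molecules, so a gap in barrier need not come from the axis alone.

B: And other paths over the top?

A: Each molecule has a single computed saddle point here, and more may exist.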